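How much does it cost to make the one new carbon-carbon bond we have on the board? Let us write the step out: `C(=C/[C@@H]([C@H]1[C:3](=[CH2:4])C(OC1)=O)O)(/C)CC(C=C(C)C)=O.C[CH:9]C>>O=C1OC[C@H]([C:3]1[CH2:4][CH:9](C)C)[C@@H](O)/C=C(/CC(C=C(C)C)=O)C`.

The drawing shows an addition of a carbon radical to the methylene end of an alkene that bears a carbonyl group.

We begin with what the drawing tells us. C9 is the central carbon of the isopropyl radical, and it bears two methyl groups and the unpaired electron. C4 is a terminal methylene carbon, double-bonded to C3. C3 is a member of a five-membered ring that holds one oxygen atom; on one side C3 is bonded to the ring's carbonyl carbon, on the other to a ring carbon that carries the side chain. C4-C9 forms, nothing breaks, and C4-C3 becomes single. In the product as drawn, the unpaired electron sits on C3, beside that carbonyl group.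

Two questions stand open. How far apart are C4 and C9 at the saddle point? And what length does C4-C3 have there?

The double bond of the substrate shows C4-C3 at 1.33 Å at the path's start. The two bonds in question come out as C4-C9 at 2.35 Å at the saddle point and C4-C3 at 1.35 Å in the transition structure. The radical on the right of our arrow has C4-C9 at 1.55 Å at the product end and C4-C3 at 1.48 Å at the product end.

Now to the cost we asked about. For the energies, barriers start from the partners' complex, as gas-phase electronic energy.

Both energies and geometries come from OrbMol v2, which is a neural network potential.

How high is the climb? Addition of the isopropyl radical at C4 meets a barrier that comes to 2.5 kcal/mol. And what is the energy balance of the step? The radical on C3 comes with a reaction energy that comes to -30.1 kcal/mol between the two end minima. Only one starting conformer and arrangement of the partners was followed. The potential mimics ωB97M-V/def2-TZVPD.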